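What has to be known about `c1cc(Cl)ccc1C[C@H]1[CH2:4]C[C@@H](C)[C@@]1(Cn1ncnc1)O.C1(c2c(cccc2)C(=O)[N:3]1[O:5])=O>>Clc1ccc(C[C@H]2[CH:4]C[C@@H](C)[C@@]2(Cn2ncnc2)O)cc1.c12C(=O)[N:3](C(c1cccc2)=O)[OH:5]` before anything can be said of it?

The forecaster reasoned that the oxygen radical of the phthalimide oxyl would remove a hydrogen from the unactivated ring methylene C4. The forecaster had the structures, the changing bonds, the method and what was asked, but no number. It judged C4 to be an ordinary secondary carbon. It expected no adjacent heteroatom, aryl group or pi system to stabilise the developing radical. What would the energy of the step have to be, then? The forecaster thought H4-O5 would be notably weaker than C4-H4, so it expected an uphill step. It reasoned that the barrier would have to exceed that climb. It reasoned that loss of zero-point energy in the stretching mode would lower the electronic barrier, while it expected the tightening of the two partners to raise the free energy. The forecaster judged that these effects would roughly cancel or leave a small net increase. And where should the hydrogen sit at the transition state? The forecaster reasoned that an uphill step should have a late transition state. It expected the hydrogen to sit nearer O5 than C4, with C4-H4 stretched and H4-O5 shortened.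

In kind, the step is a hydrogen atom transfer to the phthalimide N-oxyl radical.

Which energies are to be weighed, and of what kind? The zero is the partners' complex, with gas-phase free energy (low modes after Grimme, 1 atm and 298 K). The neural network potential OrbMol v2 gave the geometries and energies. The potential approximates ωB97M-V with def2-TZVPD. The electronic energies were corrected by a small network taught on related steps at the potential's target DFT level.

What separates the products from the reactants in energy? The step carries a 10.9 kcal/mol reaction energy, from the first minimum to the last, the products staying together as one complex. How large is the barrier? The computation gives a barrier of 18.1 kcal/mol. The blind forecast of 15.0 kcal/mol for the barrier was 3.1 kcal/mol too low. The barrier starts from one arrangement and conformer of the partners, and a lower one may exist.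

Geometry comes next. What does N3-O5 measure? Across the three structures the computation yields an N3-O5 length of 1.25 Å at the reactant end, an N3-O5 distance of 1.32 Å at the transition state and an N3-O5 distance of 1.36 Å at the path's product end.

C4-H4 is the bond that breaks. How long is it in the reactant and at the transition state? The optimised structures have C4-H4 at 1.09 Å in the path's first minimum and a C4-H4 distance of 1.30 Å in the transition state. The forecast of 1.33 Å for C4-H4 proved 0.03 Å too long.

And H4-O5, the bond that forms? The optimised geometries place an H4-O5 distance of 0.98 Å at the path's product end beside H4-O5 at 1.24 Å at the saddle point. The guess of 1.18 Å for H4-O5 was 0.06 Å too short. The drawing leaves out a hydrogen bond from a hydroxyl hydrogen that stays on its atom to a carbonyl oxygen (two bonds from N3), present at all three points. The thermal terms were taken from the uncorrected potential.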